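What lay before the forecaster were two drawn molecules, the bonds that change between them, and the kind of energy asked for. What it had no view of was any distance, bond order or energy from a calculation. Partner A is `[CH2:9]=[CH:1][C:8](=[CH2:4])F`, which bears C1, C4, C8 and C9, and partner B is `[CH2:6]=[C:3]1CCOC1=O`, which bears C3 and C6. In the drawing, fluorine stands on C8, and the chain of partner A runs through C9, C1, C8 and C4. C3 of partner B is a ring atom of the five-membered lactone, joined to the carbonyl carbon, and C6 is the methylene end outside that ring. C9-C3 forms and C4-C6 forms, and the product is a spiro compound with C3 as the shared atom: `O=C1OCC[C@@]12CC=C(F)CC2`.

Which ends would pair most readily? The forecaster reasoned that the carbonyl group next to C3 would draw electron density from C6. It thought that the lone pairs of fluorine would feed the neighbouring terminus C4 rather than the remote C9. The forecaster concluded that the bond between C4 and C6 should be the tighter one at the saddle point. It expected the contact of C9 with C3 to stay clearly longer, because C3 was thought to be the less reactive end and carries four carbon substituents once that bond has formed.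

How high would the climb be, and where on the way would the summit lie? The forecaster argued that joining two molecules would add to the free energy of activation. It judged that fluorine would help only weakly as a donor. With one bond further on than the other, the forecaster pictured a transition state that should be central.

Now the geometry. The reacting atoms form a ring of six atoms at the exo saddle point, which carries a single imaginary frequency of 450i cm-1. The optimised structure has a C4-C6 distance of 2.09 Å at the transition state. The forecast of 2.12 Å for C4-C6 came out 0.03 Å too long, which counts as a hit.

The other contact comes next: the same structure shows a C9-C3 distance of 2.50 Å. On this distance, the forecast of 2.48 Å for C9-C3 came out 0.02 Å too short, which counts as a hit.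

How far have the bonds come by then? A word on terms is needed: by bond order is meant the Wiberg bond order in the IAO basis, by charge the IAO charge, at B3LYP-D3(BJ)/def2-SVP. In these terms C4-C6 has made 45% of its change in bond order at the transition state, and C9-C3 has made 25% of its change in bond order. The calculation adds that on average the two forming bonds stand at 35% of their change in bond order. As to the place of the summit, the blind forecast that the transition state would be central does not hold: the transition state is early.

What does it cost each molecule to reach this shape? For all that concerns energy, energies are given in free energy (low modes after Grimme, 1 M) at ωB97M-V/def2-TZVP//B3LYP-D3(BJ)/def2-SVP in the gas phase, unless something else is named, and a barrier is counted from the separated molecules. Split into its parts, the 18.5 kcal/mol of electronic energy to distort partner A, the 10.6 kcal/mol of electronic energy to distort partner B and the electronic interaction energy of -17.5 kcal/mol between them add up to the barrier of 11.6 kcal/mol in electronic energy above the separated molecules at B3LYP-D3(BJ)/def2-SVP in the gas phase.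

Which way does charge move between the two? In the computed structure partner A has given up 0.09 e of charge at the transition state. Among the frontier orbitals, the gap from the HOMO of partner A to the LUMO of partner B at B3LYP-D3(BJ)/def2-SVP, 5.2 eV, is smaller than the gap from the HOMO of partner B to the LUMO of partner A at B3LYP-D3(BJ)/def2-SVP, 6.2 eV.

What remains is the height of the barrier itself. Several functionals were applied to one geometry: with the saddle point and the minima on both sides kept as optimised at B3LYP-D3(BJ)/def2-SVP, the barrier in free energy (low modes after Grimme, 1 M) above the separated molecules in the gas phase comes to 25.0 kcal/mol at B3LYP-D3(BJ)/def2-SVP, 28.4 kcal/mol at B3LYP-D3(BJ)/def2-TZVP, 27.6 kcal/mol at M06-2X/6-31G(d), 30.4 kcal/mol at ωB97X-D/6-311+G(d,p) and 31.8 kcal/mol at ωB97M-V/def2-TZVP. The blind forecast of 27.5 kcal/mol for the barrier in free energy (low modes after Grimme, 1 M) above the separated molecules at ωB97M-V/def2-TZVP//B3LYP-D3(BJ)/def2-SVP in the gas phase came out 4.3 kcal/mol too low.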